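Student: When these two molecules react, which bonds change, and how high is the barrier?

Tutor: Let us begin with the drawing and read it slowly: `Fc1cccc([C:1]#[N+:2][O-:5])c1.CO[C:3]#[CH:7]>>CO[c:3]1[c:1](-c2cccc(F)c2)[n:2][o:5][cH:7]1`. On the left stands a chain of three atoms, C1, N2 and O5. C1 carries a fluorophenyl ring, with the fluorine in the meta position of that ring. N2 sits in the middle, triple-bonded to C1, with a formal plus charge. O5 sits alone at the far end of the chain, with a formal minus charge. The partner is short: C3 carries a methoxy group, C7 carries one hydrogen, and a triple bond joins the two carbons.

The step drawn here, read from left to right, is a 1,3-dipolar cycloaddition of a nitrile oxide to an alkyne.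

On the right, every group is still in its place. The methoxy group stays on C3, the fluorophenyl ring stays on C1, and the hydrogen stays on C7. The product holds a ring of five atoms. Walking round it, we meet C1, N2, O5, C7 and C3, and from there we return to C1. So two bonds form: C1-C3, between the carbon with the fluorophenyl ring and the carbon with the methoxy group, and O5-C7, between the oxygen and the carbon with the hydrogen.

The drawing leaves two matters open: how high the barrier is, and where along the path the transition state lies. Let us follow the path from the reactant end, and fix the conventions as we go. Unless something else is named, barriers are counted from the complex of the two partners and given in electronic energy, in the gas phase, at B3LYP-D3(BJ)/def2-SVP. Also, the bond orders are of Wiberg's kind, in the IAO basis.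

Now look at the atom pairs C1 with C3 and O5 with C7. 3% into the stretch of the path in which the bonds change, the electronic energy at B3LYP-D3(BJ)/def2-SVP in the gas phase stands at 13.5 kcal/mol above the complex of the two partners; C1-C3 is 2.51 Å long (bond order 0.07), O5-C7 is 2.52 Å long (0.07).

How high is the barrier to closing C1-C3 and O5-C7? In the calculation the climb comes out as a barrier of 17.9 kcal/mol above the complex of the two partners, in electronic energy at B3LYP-D3(BJ)/def2-SVP in the gas phase. Beside it stands a barrier of 20.6 kcal/mol above the complex of the two partners, in electronic energy at ωB97M-V/def2-TZVP//B3LYP-D3(BJ)/def2-SVP in the gas phase.

Where on the path to C1-C3 and O5-C7 does the transition state lie? The transition state comes at 24% of the stretch of the path in which the bonds change. Is that transition state early or late, judging by C1-C3 and O5-C7? Early or late is judged here by the bond orders: on average the two forming bonds have come 20% of their way at the transition state (early under 40%, late over 60%), which makes it early; the place on the way, in per cent of the stretch, is a second measure.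

Now read C1-C3 and O5-C7 once again. 50% into the stretch of the path in which the bonds change, the electronic energy at B3LYP-D3(BJ)/def2-SVP in the gas phase stands at 4.3 kcal/mol above the complex of the two partners; C1-C3 is 1.91 Å long (bond order 0.68), O5-C7 is 2.07 Å long (0.54).

The point at 50% of that stretch is not the path's end: its energy stands 82.8 kcal/mol above the minimum at the product end of the path. The calculation gives a -78.5 kcal/mol reaction energy between the minima at the two ends of the path, in electronic energy at B3LYP-D3(BJ)/def2-SVP in the gas phase.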